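Look at the two rings as drawn before you think about any energy. The hydrogen member is `O=C1CC=CN1`, the methyl member is `CC1=CNC(=O)C1`, and the labelled reaction of the hydrogen member is `O=[C:7]1C[CH:5]=[CH:9][NH:2]1>>[H]/[N:2]=[CH:9]/[C@H:5]1C[C:7]1=O`. In both you see a ring of five atoms in which N2 is bonded to the carbonyl carbon C7 and to C9. C5-C9 is drawn as a double bond. What has to happen? C7-C5 forms, C7-N2 breaks, C9-N2 rises to a double bond, C5-C9 drops to a single bond. The reacting atoms make a ring of four. Where does the one change sit? On C5 itself, an atom that takes on a new bond.

What would you expect from that? The forecaster reasoned that a methyl group on C5 would feed electron density into the attacking carbon and make it the better nucleophile. The forecaster thought that a more substituted alkene in the reactant and a quaternary carbon in the product would push the other way. The forecaster judged that the electronic help would outweigh these by a small margin, and it expected the methyl member to have the lower barrier.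

Now you need energies, and a convention for them: barriers are counted from the minimum at the reactant end of the path; unless something else is named they are given in electronic energy, in the gas phase, at ωB97M-V/def2-TZVP//B3LYP-D3(BJ)/def2-SVP. At this level of theory, the barrier of the methyl member lies 2.1 kcal/mol above that of the hydrogen member. On the direction, the forecast that the methyl member would have the lower barrier does not hold: the barrier for the methyl member, 72.0 kcal/mol, is higher than that for the hydrogen member, 69.9 kcal/mol. On the size of the gap, the forecast of 2.0 kcal/mol for the gap by which the methyl member would lie below the other came out 4.1 kcal/mol too large.

Where does the step end? The calculation gives this answer: the reaction energy between the minima at the two ends of the path at ωB97M-V/def2-TZVP for the hydrogen member, 49.3 kcal/mol, and that for the methyl member, 50.0 kcal/mol, are about the same.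

Turn to the transition states. A word on definitions comes here: the bond orders are of Wiberg's kind, in the IAO basis and the charges are IAO charges, at B3LYP-D3(BJ)/def2-SVP. According to the calculation, the transition state is late in both members. The methyl group stands on C5. Ask about the new bond to C5, where at this level C5-C7 at the transition state of the methyl member, 1.94 Å, is shorter than C7-C5 at the transition state of the hydrogen member, 1.99 Å. For the amide bond, the calculation finds that N2-C7 at the transition state of the methyl member, 2.33 Å, is shorter than C7-N2 at the transition state of the hydrogen member, 2.43 Å. Within each member, at the transition state of the hydrogen member, C7-N2 is further along than C7-C5, and at the transition state of the methyl member, N2-C7 is further along than C5-C7.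

And the charges on the reacting atoms? At this level, the two members are about the same in the charge on C7 and the charge on N2, all at the transition state. On the substituted carbon, the calculation gives a difference: the charge on C5 at the transition state of the hydrogen member, -0.31 e, is more negative than that at the transition state of the methyl member, -0.12 e. What comes with the lower barrier in this pair?

In this pair the lower barrier in electronic energy above the minimum at the reactant end of the path at ωB97M-V/def2-TZVP//B3LYP-D3(BJ)/def2-SVP in the gas phase goes with the more negative charge on C5 at the transition state.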